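`CC(C)C/[C:4](C)=[S+:7]/[O-:9].CC(=O)[C:6]#[CH:5]`

Two new bonds have to be made: C4-C5 forms between the substituted carbon of the sulfur compound and the terminal carbon of the triple bond, and O9-C6 forms between the oxygen of the sulfur compound and the inner carbon of the triple bond. No bond breaks outright: C4-S7 drops to a single bond, and C5-C6 goes from a triple to a double bond. S7 and O9 are joined by a single line on both sides of the arrow, as drawn. The whole reaction is written `CC(C)C/[C:4](C)=[S+:7]/[O-:9].CC(=O)[C:6]#[CH:5]>>CC(=O)[C:6]1=[CH:5][C@@:4](C)(CC(C)C)[S:7][O:9]1`.

One reactant, `CC(C)C/[C:4](C)=[S+:7]/[O-:9]`, is an open-chain molecule with two formal charges. C4 is double-bonded to S7, S7 carries the formal positive charge, and O9, bonded to S7 alone, carries the formal negative charge. C4 bears a methyl group and an isobutyl group and has no hydrogen. As drawn, the isobutyl group stands trans to O9 across the double bond to S7, and the methyl group stands cis to O9.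

The other reactant, `CC(=O)[C:6]#[CH:5]`, is a methyl ketone with a terminal triple bond attached directly to its carbonyl carbon. C6 carries the acetyl group, and C5, at the end of the chain, carries one hydrogen.

The product, `CC(=O)[C:6]1=[CH:5][C@@:4](C)(CC(C)C)[S:7][O:9]1`, is a neutral five-membered ring containing C4, C5, C6, O9 and S7, with no formal charges left. Its one ring double bond lies between C5 and C6. C6 keeps the acetyl group, which stays outside the ring, and C5 keeps its hydrogen. C4 keeps both the methyl group and the isobutyl group and is now a saturated ring carbon with four different substituents, drawn as a single configuration. S7 has two neighbours, C4 and O9, and stands between them in the ring.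

A card of this reaction's class is counted over 43 reactions that we have computed ourselves, each with a path that joins its two ends; each is, as drawn, a 1,3-dipolar cycloaddition of a sulfine (a thiocarbonyl oxide) to an alkyne; all of them are computed here along the path that bonds the substituted carbon of the alkyne to the oxygen end of the dipole, and vary in the group trans to the oxygen on the thiocarbonyl S-oxide's methyl-bearing carbon and in the group on the triple bond. A barrier counts from the separated molecules; all energies are electronic, at ωB97M-V/def2-TZVP//B3LYP-D3(BJ)/def2-SVP in the gas phase. From 18.5 kcal/mol to 23.8 kcal/mol run the middle eight tenths of the card's barriers; the median of all is 21.2 kcal/mol. With each member left out in turn, the median of the others misses its barrier by 1.7 kcal/mol on the mean and comes within two kcal/mol for 60% of them. For this reaction the estimate, the median of the other members, is 21.3 kcal/mol. The barrier from the calculation itself is 20.8 kcal/mol. This barrier lies inside the span in which eight of ten of the card's barriers lie. The estimate came out 0.5 kcal/mol too high, a miss smaller than the card's mean error of 1.7 kcal/mol. At the saddle point, C4-C5 measures 2.06 Å to 2.26 Å in eight of ten of the card's reactions, 2.13 Å by the card's estimate and 2.09 Å in the calculation; O9-C6 measures 2.08 Å to 2.44 Å in eight of ten of the card's reactions, 2.28 Å by the card's estimate and 2.35 Å in the calculation. As judged by how far its bonds have changed, the saddle point is early.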